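The starting molecule, `CC(=O)[N:9]1[CH2:2][CH:7]=[C:1]1c1ccoc1`, holds a four-membered ring with one nitrogen. N9 carries an acetyl group. C1 carries a furan ring and is double-bonded to C7, which bears one hydrogen. C2 is a methylene end, bonded to N9 and to C7.

What does the other end of the step ask of these atoms? The product is `CC(=O)/[N:9]=[C:1](\c1ccoc1)[CH:7]=[CH2:2]`. As drawn, from left to right, this step is a ring opening of N-acyl-2-azetines to N-acyl-1-azadienes. N9-C2 breaks. N9-C1 rises to a double bond, C7-C2 rises to a double bond, and C1-C7 drops to a single bond. The acetyl group stays on N9 and the furan ring stays on C1.

How high is the saddle point between these two structures, and does that height stay one number when the kind of energy changes? Begin with the bare electronic energy. Unless something else is named, an energy here is an electronic energy at ωB97M-V/def2-TZVP on geometries from B3LYP-D3(BJ)/def2-SVP in the gas phase and a barrier is counted from the minimum at the reactant end of the path. For this ring opening the calculation gives a barrier of 37.3 kcal/mol in electronic energy above the minimum at the reactant end of the path at ωB97M-V/def2-TZVP//B3LYP-D3(BJ)/def2-SVP in the gas phase.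

What does zero-point energy do to that figure? The step now shows a barrier of 35.5 kcal/mol in electronic energy with zero-point energy above the minimum at the reactant end of the path at ωB97M-V/def2-TZVP//B3LYP-D3(BJ)/def2-SVP in the gas phase.

The enthalpy of activation is the difference in enthalpy between the saddle point and the reactant minimum. Here the step has a barrier of 35.4 kcal/mol in enthalpy above the minimum at the reactant end of the path at ωB97M-V/def2-TZVP//B3LYP-D3(BJ)/def2-SVP in the gas phase.

Where does free energy place the same saddle point? The computed value is a barrier of 35.6 kcal/mol in free energy (harmonic, 1 atm) above the minimum at the reactant end of the path at ωB97M-V/def2-TZVP//B3LYP-D3(BJ)/def2-SVP in the gas phase.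

Does the treatment of the low modes change that answer? With those modes handled differently, the step has a barrier of 35.5 kcal/mol in free energy (low modes after Grimme, 1 atm) above the minimum at the reactant end of the path at ωB97M-V/def2-TZVP//B3LYP-D3(BJ)/def2-SVP in the gas phase.

That leaves the standard state. For the harmonic treatment the step then has a barrier of 35.6 kcal/mol in free energy (harmonic, 1 M) above the minimum at the reactant end of the path at ωB97M-V/def2-TZVP//B3LYP-D3(BJ)/def2-SVP in the gas phase. For the other treatment of the low modes it has a barrier of 35.5 kcal/mol in free energy (low modes after Grimme, 1 M) above the minimum at the reactant end of the path at ωB97M-V/def2-TZVP//B3LYP-D3(BJ)/def2-SVP in the gas phase.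

Where does the path lead once the saddle point is crossed? The step has a reaction energy of -6.9 kcal/mol in electronic energy between the minima at the two ends of the path at B3LYP-D3(BJ)/def2-SVP in the gas phase. The step ends with a reaction energy of -7.3 kcal/mol in electronic energy between the minima at the two ends of the path at ωB97M-V/def2-TZVP//B3LYP-D3(BJ)/def2-SVP in the gas phase.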